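`[CH:1]#[N+:3][CH2-:6].CC(=O)N(C)C[C:8]#[CH:5]`

How far along its path does the saddle point of this step lie, and how does that compare with other steps of its kind?

Start with the two bonds that have to be made, C1-C5 and C6-C8, in the reaction as drawn, `[CH:1]#[N+:3][CH2-:6].CC(=O)N(C)C[C:8]#[CH:5]>>CC(=O)N(C)C[C:8]1=[CH:5][CH:1]=[N:3][CH2:6]1`. As drawn, from left to right, this step is a 1,3-dipolar cycloaddition of a nitrile ylide to an alkyne. As drawn, nothing has to be broken outright: C5-C8 is a triple bond in the alkyne and a double bond in the product, so the two carbons stay joined.

Now take the partners one at a time, beginning with the nitrile ylide, `[CH:1]#[N+:3][CH2-:6]`. It is a chain of three heavy atoms. C1 is a terminal carbon that carries one hydrogen and is triply bonded to N3. N3 stands in the middle, bears the formal positive charge and has no hydrogen. Its other neighbour, C6, is a methylene end with the formal negative charge. The two ends of this chain, C1 and C6, are the atoms that receive the new bonds, and N3 between them receives none.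

The other partner is the alkyne, `CC(=O)N(C)C[C:8]#[CH:5]`. C5 is its terminal carbon, with one hydrogen on it. C8 is the inner carbon of the triple bond and bears the one substituent: a methylene group that links it to an amide nitrogen. That nitrogen carries a methyl group and an acetyl group.

Pair the atoms up as the new bonds do. C1-C5 joins two carbons that each bear one hydrogen. C6-C8 joins the methylene end of the ylide to the alkyne carbon with the side chain, so the side chain stands directly on one of the reacting atoms, and the amide nitrogen sits one methylene group away from it.

The product is `CC(=O)N(C)C[C:8]1=[CH:5][CH:1]=[N:3][CH2:6]1`. Its atoms C1, N3, C6, C8 and C5 make up a ring of five atoms. Going around it, C8 is double-bonded to C5, C5 is single-bonded to C1, C1 is double-bonded to N3, N3 is single-bonded to C6, and C6 is single-bonded to C8. C1 and C5 each keep their hydrogen, C6 keeps its two, and the side chain on C8 is drawn alike on both sides, with its amide group unchanged.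

At B3LYP-D3(BJ)/def2-SVP in the gas phase: electronic energies, counted from the complex of the two partners; a bond's progress is the share made of its change in Wiberg bond order between the path's two ends. 12.1 kcal/mol up to the saddle point, -87.5 kcal/mol from end to end of the path. The saddle point in numbers: C1-C5 2.42 Å (bond order 0.23) and C6-C8 2.50 Å (bond order 0.20). At the saddle point the two forming bonds have come 20% of their way on the mean; its class, 207 steps computed alike, has a median of 19%, with eight of ten from 16% to 20%: this step lies at the upper edge of that span, within a point of its end. Cut in two at their median reaction energy, -86.8 kcal/mol, these steps stand so: the more downhill half has its saddle points at a median of 18%, the other half at 19%: within a point of each other: in this class the two halves do not part; this step is of the more downhill half. Three classes computed alike, in the order of their median reaction energies, each with that median and with the median of how far the bonds have come at its saddle points: this step's own class, 207 steps: -86.8 kcal/mol, 19%; 64 steps of the kind a 1,3-dipolar cycloaddition of a diazo compound to a thiocarbonyl group: -21.1 kcal/mol, 32%; 36 steps of the kind a [2+2] cycloreversion of a beta-lactam to an alkene and an isocyanate: +13.8 kcal/mol, 66%. On a next step of this step's class allow for 3 points to either side of the class's median: eight of ten or more of its steps lie within that.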